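`CC(C)(c1cccc(Cl)c1)[C:7]#[CH:2].C[S:6][OH:1]>>CC(C)(c1cccc(Cl)c1)[C:7](=[CH2:2])[S@@:6](C)=[O:1]`

`CC(C)(F)[C:7]#[CH:2].C[S:6][OH:1]>>CC(C)(F)[C:7](=[CH2:2])[S@:6](C)=[O:1]`

The two reactions drawn here belong to one class: read from left to right, each is a syn addition of a sulfenic acid to an alkyne over five centres, giving the vinyl sulfoxide.

The single change between the two structures is one group on the carbon that carries the alkyne: a 3-chlorophenyl ring in the 3-chlorophenyl member, a fluorine atom in the fluoro member. In both members this carbon also bears two methyl groups, has no hydrogen, and is bonded directly to C7, the inner alkyne carbon. The changed group sits on this unlabelled carbon, an atom next to C7 that neither gains nor loses a bond in the drawing. In the 3-chlorophenyl member, the ring is attached through one ring carbon and the chlorine stands at the meta position. The outer alkyne carbon, C2, carries one hydrogen. The partner is the same in both members: a sulfenic acid in which S6 bears a methyl group and a hydroxyl group, O1-H1. At the reacting atoms, C2-H1 forms, C7-S6 forms and O1-H1 breaks, in the same step. C2-C7, drawn triple in the alkyne, is drawn double in the product. O1 remains on S6, now drawn with a double bond. Each product is a vinyl sulfoxide: C2 is a methylene end with two hydrogens, the former H1 being one of them, and C7 bears S6 and the carbon with the changed group. S6 carries its methyl group, O1 and C7.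

At 1.0 kcal/mol or less a gap counts as too close to call; a barrier means, for both members, the height above the separated molecules; the level B3LYP-D3(BJ)/def2-SVP and the gas phase hold for every barrier here; each structure is optimised at B3LYP-D3(BJ)/def2-SVP, and the harmonic frequencies are computed on it at the same level; a free energy here means 298.15 K and an ideal gas at 1 atm for every molecule; two freely moving molecules have become one body at the saddle point, which trades translation and rotation for vibration, and the free energy counts this trade where the electronic energy does not. The barriers in electronic energy are 3.2 kcal/mol for the 3-chlorophenyl member and 2.1 kcal/mol for the fluoro member, a gap of 1.1 kcal/mol with the fluoro member as the lower. For the 3-chlorophenyl member the barrier in free energy is 15.8 kcal/mol, for the fluoro member it is 13.9 kcal/mol, a gap of 1.9 kcal/mol with the fluoro member as the lower. The change from electronic energy to free energy moves the 3-chlorophenyl member's barrier by +12.6 kcal/mol and the fluoro member's by +11.8 kcal/mol; the gap, the fluoro member's barrier less the 3-chlorophenyl member's, goes from -1.1 kcal/mol to -1.9 kcal/mol: a move of 0.8 kcal/mol. Over 212 counted pairs, made of 169 reactions of this class, 10.8 kcal/mol is the median size of a barrier's move and 0.3 kcal/mol that of a gap's; eight of ten gaps move by 0.7 kcal/mol or less; of the 99 pairs whose gap is called in electronic energy, the order is kept in free energy by 86, turned round by none and too close to call for 13; the count holds this pair too. When a further pair of the class is taken up, the estimate of the gap in free energy is the gap in electronic energy, to within 0.7 kcal/mol in eight cases of ten; a single barrier is another matter: its median move, 10.8 kcal/mol, is at least twice the gap's, 0.3 kcal/mol; none of these numbers says how accurate the harmonic treatment is. Worked on this pair: a move of 0.8 kcal/mol, beyond the 0.7 kcal/mol that eight of ten keep; the pair's order holds: the fluoro member has the lower barrier in electronic energy and in free energy.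

How often such an estimate holds was counted on some computed cases of the class; for further cases it may hold less often.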